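How high is the barrier for this step, `C[C:2](C)=[N+:9]=[N-:5].C1COC([C:4]#[CH:3])O1>>C[C:2]1(C)[N:9]=[N:5][CH:3]=[C:4]1C1OCCO1`, and what does its transition state look like?

The forecaster thought the step would be strongly exothermic, with a five-membered ring closing from two open molecules. It reasoned that the transition state should therefore sit early on the path, with both new bonds still long. Let us put a name to the step before going on with that reasoning.

As drawn, from left to right, this step is a 1,3-dipolar cycloaddition of a diazo compound to an alkyne.

Partner A is `C[C:2](C)=[N+:9]=[N-:5]`, which bears C2, N5 and N9, and partner B is `[CH:3]#[C:4]C1OCCO1`, which bears C3 and C4.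

Start with what the drawing shows, as anyone can read it without a computer. C2 carries two methyl groups and is bonded to N9, the middle nitrogen, and N5 is the nitrogen at the end of the chain. In the other molecule C3 is the alkyne carbon that bears a hydrogen, and C4 is the alkyne carbon that bears a five-membered ring with two oxygens in it. In the product, C2-C4 and N5-C3 are new bonds, and they close a five-membered ring of C2, N9, N5, C3 and C4. C2-N9 drops to a single bond, and C4-C3 drops to a double bond.

Now back to the forecaster, who went on to the two ends of the new ring. It reasoned that the two methyl groups would make C2 the more nucleophilic end of the diazo unit. It expected C4 to be the more electron-poor of the two alkyne carbons. The forecaster concluded that C2-C4 should be the shorter of the two forming bonds at the saddle point, with N5-C3 a little longer. The forecaster judged that the ring with the two oxygens would be only a mild activator of the alkyne. From this the forecaster inferred a barrier, counted from the prereactive complex, and a distance for each forming bond.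

Now we can turn to the calculation, beginning with the orbitals of the two molecules. Partner A has the HOMO of partner A at -5.4 eV at B3LYP-D3(BJ)/def2-SVP and the LUMO of partner A at -1.0 eV at B3LYP-D3(BJ)/def2-SVP. Partner B has the HOMO of partner B at -7.3 eV at B3LYP-D3(BJ)/def2-SVP and the LUMO of partner B at 0.6 eV at B3LYP-D3(BJ)/def2-SVP. Setting one against the other, the gap from the HOMO of partner A to the LUMO of partner B at B3LYP-D3(BJ)/def2-SVP, 6.0 eV, is smaller than the gap from the HOMO of partner B to the LUMO of partner A at B3LYP-D3(BJ)/def2-SVP, 6.3 eV.

Next comes the saddle point itself, which has a single imaginary frequency of 405i cm-1. Of the stretching of the two forming bonds in the imaginary mode, C2-C4 makes up 56%, and of the stretching of the two forming bonds in the imaginary mode, N5-C3 makes up 44%.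

Take the new carbon-carbon bond. The optimised structure has C2-C4 at 2.33 Å at the transition state, set beside C2-C4 at 1.51 Å at the product end of the path. The blind forecast of 2.30 Å for C2-C4 at the transition state came out 0.03 Å too short, which counts as a hit.

Then look at the new bond to nitrogen. Here the calculation has N5-C3 at 2.29 Å, set beside N5-C3 at 1.43 Å at the product end of the path. The blind forecast of 2.45 Å for N5-C3 at the transition state came out 0.16 Å too long.

How far have these bonds come? One convention is needed for that question: the bond orders are of Wiberg's kind, in the IAO basis and the charges are IAO charges, at B3LYP-D3(BJ)/def2-SVP. The saddle point carries C2-C4 with a bond order of 0.26 at the transition state and N5-C3 with a bond order of 0.26. Among the bonds already present, it has C2-N9 with a bond order of 1.30, C4-C3 with a bond order of 2.57 and N9-N5 with a bond order of 2.28. C2-C4 has made 26% of its change in bond order, and N5-C3 has made 23% of its change in bond order. On average the two forming bonds stand at 25% of their change in bond order. The blind forecast that the transition state would be early holds: this is an early transition state. C2-C4 and N5-C3 are about equally far along at the transition state, with a synchronicity of 0.93 at the transition state, and the path runs in one stage.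

That leaves the energies, and they need a convention of their own. Unless something else is named, an energy here is an enthalpy at ωB97M-V/def2-TZVP on geometries from B3LYP-D3(BJ)/def2-SVP in the gas phase and a barrier is counted from the complex of the two partners. For the step as a whole the calculation gives a reaction energy of -56.6 kcal/mol in enthalpy between the minima at the two ends of the path at ωB97M-V/def2-TZVP//B3LYP-D3(BJ)/def2-SVP in the gas phase.

Does a surrounding medium change the climb? Going from the gas phase to the SMD (solvation model based on density) continuum model of acetonitrile at B3LYP-D3(BJ)/def2-SVP, in electronic energy, moves the barrier, counted from the complex of the two partners, by 0.4 kcal/mol: the two values count as about the same. Likewise, going from the gas phase to the SMD (solvation model based on density) continuum model of toluene at B3LYP-D3(BJ)/def2-SVP, in electronic energy, moves the barrier, counted from the complex of the two partners, by 0.3 kcal/mol: the two values count as about the same.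

Finally, the height of the barrier you asked about. One set of structures, the saddle point and the minima on both sides as optimised at B3LYP-D3(BJ)/def2-SVP, gives a barrier in enthalpy above the complex of the two partners in the gas phase of 12.5 kcal/mol at B3LYP-D3(BJ)/def2-SVP, 11.2 kcal/mol at B3LYP-D3(BJ)/6-31G(d), 13.3 kcal/mol at B3LYP-D3(BJ)/def2-TZVP, 12.0 kcal/mol at PBE0-D3(BJ)/def2-TZVP and 13.9 kcal/mol at ωB97M-V/def2-TZVP. The blind forecast of 16.0 kcal/mol for the barrier in enthalpy above the complex of the two partners at ωB97M-V/def2-TZVP//B3LYP-D3(BJ)/def2-SVP in the gas phase came out 2.1 kcal/mol too high.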